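`C[C@@H:6]1[CH:3]=[C:5](C(F)(F)F)[CH2:2][C:7](=O)[O:8]1`

What changes in the loss of carbon dioxide from this ring when the bromo group on C5 is replaced by a trifluoromethyl group?

How high is the barrier in each member, and where do the two breaking bonds stand at its top? Begin with the two reactants, `C[C@@H]1C=C(C(F)(F)F)CC(=O)O1` and `C[C@@H]1C=C(Br)CC(=O)O1`. Each is a six-membered ring holding an ester group and one double bond, and they differ only in the group on that double bond. Number the atoms as in `C[C@@H:6]1[CH:3]=[C:5](C(F)(F)F)[CH2:2][C:7](=O)[O:8]1>>C/[CH:6]=[CH:3]/[C:5](C(F)(F)F)=[CH2:2].O=[C:7]=[O:8]`; the bromo member, `C[C@@H:6]1[CH:3]=[C:5](Br)[CH2:2][C:7](=O)[O:8]1>>C/[CH:6]=[CH:3]/[C:5](Br)=[CH2:2].O=[C:7]=[O:8]`, carries the same labels.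

Now read the step off the drawing. Two bonds break, C2-C7 and C6-O8. Carbon dioxide carries away C7 and O8, and O8-C7 rises to a double bond. In the open chain left behind, C2-C5 and C3-C6 each rise to a double bond, and C5-C3 drops to a single bond. The varied group therefore sits on a reacting atom, C5. That atom is bonded to C2, one end of the breaking bond C2-C7, while C6 lies two bonds away from it.

Does the barrier change, and does the balance between the two breaking bonds change with it? For the energies, energies are given in electronic energy at ωB97M-V/def2-TZVP//B3LYP-D3(BJ)/def2-SVP in the gas phase, unless something else is named, and a barrier is counted from the reactant at its lowest located minimum. In the calculation, going from the bromo member to the trifluoromethyl member raises the barrier in electronic energy above the reactant at its lowest located minimum at ωB97M-V/def2-TZVP//B3LYP-D3(BJ)/def2-SVP in the gas phase by 4.0 kcal/mol, from 41.0 kcal/mol to 45.0 kcal/mol.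

Now to the transition states. The bond orders are of Wiberg's kind, in the IAO basis and the charges are IAO charges, at B3LYP-D3(BJ)/def2-SVP. Take C2-C7, the breaking bond beside the changed group, and hold it against C6-O8. C6-O8 is further along than C2-C7 at the transition state of the trifluoromethyl member. Turning to the other member, at the transition state of the bromo member, C2-C7 is less advanced than C6-O8.

Where along the path does each saddle point lie? The transition state is central in both members.

How far have the breaking bonds come on average, and what charges do the reacting atoms carry? The two members are about the same in the mean share of their change in bond order that the two breaking bonds have made, the charge on C2, the charge on C6, the charge on O8 and the charge on C7, all at the transition state.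

How evenly do the bonds change? The synchronicity at the transition state of the bromo member, 0.62, is smaller than that at the transition state of the trifluoromethyl member, 0.68.

Where does the step end, with carbon dioxide and the open chain apart? The reaction energy in electronic energy between the separate, relaxed molecules of the two sides at ωB97M-V/def2-TZVP//B3LYP-D3(BJ)/def2-SVP in the gas phase for the bromo member, 2.1 kcal/mol, is lower than that for the trifluoromethyl member, 3.4 kcal/mol.

The final comparison is of the barriers from the method that optimised the structures: the barrier in electronic energy above the reactant at its lowest located minimum at B3LYP-D3(BJ)/def2-SVP in the gas phase for the bromo member, 35.2 kcal/mol, is lower than that for the trifluoromethyl member, 38.8 kcal/mol.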